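Notes to self, for this step: `CC(C)[N:2]=[N+:8]=[N-:6].CC(=O)[C:9]#[CH:5]>>CC(=O)[c:9]1[n:2](C(C)C)[n:8][n:6][cH:5]1`.

First thought on seeing the structures: the forecaster reasoned that the acetyl group would pull electron density out of the triple bond and concentrate the empty orbital on the terminal carbon C5. The forecaster mistakenly reasoned that the terminal azide nitrogen N6 would carry the largest share of the filled orbital and would be the most nucleophilic end, though in an azide both are true of the substituted nitrogen, here N2. On that premise, the forecaster expected the main orbital interaction to run between N6 and C5, and expected that contact to be the tighter of the two at the transition state. The forecaster expected the isopropyl group on N2 and the acetyl group on C9 to keep the N2-C9 contact longer. For the barrier, the forecaster reasoned that an activated alkyne would lower the intrinsic cost, but that combining two molecules would add an entropic penalty to the free energy. The meeting of those two groups should add a little more. The forecaster concluded that the transition state would be central, with both forming bonds still long and the triple bond only partly bent.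

Now the calculation, after a look at the drawing.

The step drawn here, read from left to right, is a 1,3-dipolar cycloaddition of an azide to an alkyne.

Partner A is `CC(C)[N:2]=[N+:8]=[N-:6]`, which bears N2, N6 and N8, and partner B is `[CH:5]#[C:9]C(C)=O`, which bears C5 and C9.

N2 carries the isopropyl group and is joined to N8, and N6 stands at the end of that nitrogen chain. C9 carries the acetyl group, and C5 carries the hydrogen at the end of the triple bond. N2-C9 and N6-C5 are the two bonds that form. The product ring has five atoms, three nitrogens and two carbons.

What does the path look like overall? The path has a single stage.

How far apart are the reacting atoms at the saddle point? The optimised structure has an N2-C9 distance of 2.22 Å at the transition state. The forecast of 2.35 Å for N2-C9 turned out 0.13 Å too long, which counts as a hit. Then comes an N6-C5 distance of 2.06 Å. The forecast of 2.15 Å for N6-C5 turned out 0.09 Å too long, which counts as a hit. The finished ring has an N2-C9 distance of 1.37 Å at the product end of the path and an N6-C5 distance of 1.35 Å.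

How far have the bonds come? The bond orders are of Wiberg's kind, in the IAO basis and the charges are IAO charges, at B3LYP-D3(BJ)/def2-SVP. The transition state carries N2-C9 with a bond order of 0.26 at the transition state beside N6-C5 with a bond order of 0.36. Inside the partners sit N8-N6 with a bond order of 2.09 and C9-C5 with a bond order of 2.47. N2-C9 stands at 21% of its change in bond order, and N6-C5 stands at 25% of its change in bond order. On average the two forming bonds stand at 23% of their change in bond order. The blind forecast that the transition state would be central does not hold: this is an early transition state.

On to the energies, and what the step costs and releases. For these, the setting, unless another is named: free energy (harmonic, 1 M), ωB97M-V/def2-TZVP//B3LYP-D3(BJ)/def2-SVP, the gas phase, with a barrier measured from the separated molecules. Across the whole step the calculation gives a -62.4 kcal/mol reaction energy in free energy (harmonic, 1 M) between the separate, relaxed molecules of the two sides at ωB97M-V/def2-TZVP//B3LYP-D3(BJ)/def2-SVP in the gas phase. Split by partner for the climb, the 19.3 kcal/mol of electronic energy to distort partner A, the 7.4 kcal/mol of electronic energy to distort partner B and the electronic interaction energy of -18.3 kcal/mol between them add up to the barrier of 8.4 kcal/mol in electronic energy above the separated molecules at B3LYP-D3(BJ)/def2-SVP in the gas phase.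

Moving to the free energy of the climb, on the geometries optimised at B3LYP-D3(BJ)/def2-SVP, the saddle point's and those of the minima on both sides, the barrier in free energy (harmonic, 1 M) above the separated molecules in the gas phase comes to 20.3 kcal/mol at B3LYP-D3(BJ)/def2-SVP, 19.4 kcal/mol at B3LYP-D3(BJ)/6-31G(d), 24.8 kcal/mol at B3LYP-D3(BJ)/def2-TZVP, 23.9 kcal/mol at M06-2X/6-31G(d) and 26.6 kcal/mol at ωB97M-V/def2-TZVP. The blind forecast of 27.0 kcal/mol for the barrier in free energy (harmonic, 1 M) above the separated molecules at ωB97M-V/def2-TZVP//B3LYP-D3(BJ)/def2-SVP in the gas phase turned out 0.4 kcal/mol too high, which counts as a hit.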